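The bonds to make and to break are named by the labels of `CC[N+:9](=[CH2:5])[O-:4].C[C:6]#[C:8]C=O>>CC[N:9]1[CH2:5][C:6](C)=[C:8](C=O)[O:4]1`. As drawn, from left to right, this step is a 1,3-dipolar cycloaddition of a nitrone to an alkyne. Two bonds have to be made, C5-C6 and O4-C8, and the drawing shows no bond broken outright. C5-C6 forms between the methylene carbon of the nitrone and the alkyne carbon bearing the methyl group. O4-C8 forms between the nitrone oxygen and the alkyne carbon bearing the formyl group. C5-N9 drops to a single bond, and C6-C8 drops to a double bond. In the nitrone `[CH2:5]=[N+:9]([O-:4])CC`, N9 bears an ethyl group and the formal positive charge, while O4, singly bonded to N9, bears the formal negative charge. C5 carries two hydrogens. In the alkyne `C[C:6]#[C:8]C=O`, neither C6 nor C8 carries a hydrogen. The product `CC[N:9]1[CH2:5][C:6](C)=[C:8](C=O)[O:4]1` is a neutral five-membered ring made up of N9, C5, C6, C8 and O4, with no formal charge on N9 or O4. No structure was relaxed in a solvent model: each such model acts on the gas-phase geometries as they are; every barrier here is an electronic energy at B3LYP-D3(BJ)/def2-SVP; a barrier is counted from the separated molecules. From the gas phase to a conductor-like polarizable continuum model of toluene this step's barrier goes from 4.4 kcal/mol to 5.3 kcal/mol; the shift with the change of medium is +0.9 kcal/mol. Across the 474 steps counted in this class, the median shift of the barrier is +2.1 kcal/mol; eight of ten lie between +1.3 kcal/mol and +2.7 kcal/mol; this step is one of the counted; it lies below that span. For a further step that belongs to this class, the estimate of the barrier in the conductor-like model of toluene is the value in the gas phase plus 2.1 kcal/mol; that estimate has a margin of 0.8 kcal/mol (so far does the span reach from its median); the margin is on the shift alone, not on how true the continuum model is. With this step's own numbers the rule reads 4.4 kcal/mol plus 2.1 kcal/mol, or 6.5 kcal/mol, and the calculation in the conductor-like model of toluene has 5.3 kcal/mol; the gap, 1.2 kcal/mol, lies outside the margin; the barrier in the gas phase, left as it is, lies 0.9 kcal/mol from the value computed in the conductor-like model of toluene: nearer than the rule's estimate. B3LYP-D3(BJ)/def2-SVP puts this step's gas-phase barrier too low: on the same geometries ωB97M-V/def2-TZVP gives 11.6 kcal/mol.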